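`[cH:10]1[cH:6][n:5][n:1][cH:7][n:8]1.C[C:4](C)=[CH2:2]>>C[C:4]1(C)[C@H:6]2[CH:10]=[N:8][C@H:7]([N:1]=[N:5]2)[CH2:2]1`

`[cH:10]1[cH:6][n:5][n:1][cH:7][n:8]1.C[C:4]([N+](=O)[O-])=[CH2:2]>>C[C@@:4]1([N+](=O)[O-])[C@@H:6]2[CH:10]=[N:8][C@@H:7]([N:1]=[N:5]2)[CH2:2]1`

The two reactions shown share their class: either one, taken from left to right as drawn, is a Diels-Alder reaction of an azine with an alkene or allene.

Same in both: the left-hand side holds the six-membered ring C10, C6, N5, N1, C7, N8, with nitrogen at N1, N5 and N8, plus an alkene whose methylene end C2 is double-bonded to C4. In the methyl member and the nitro member alike, the right-hand side is one molecule: a bicycle with C6 and C7 as bridgeheads, linked by three two-atom bridges (C10 and N8, N5 and N1, C4 and C2). Two bonds form: C6-C4 and C7-C2, each joining a ring carbon to an alkene carbon. Nothing breaks outright, but the drawn bonds change. C4-C2 drops to a single bond. C6-N5, N1-C7, C10-C6 and C7-N8 each drop to a single bond too. N5-N1 rises to a double bond, and C10-N8 rises to a double bond. Now the one changed group: C4 carries two methyl groups in the methyl member, and in the nitro member one of these is a nitro group, bonded through its nitrogen. On the left-hand side that group sits on C4, an alkene carbon. On the right-hand side it sits on C4 as well, now a ring carbon bonded to C6 and C2, so it stands directly on an atom whose bonds change.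

Two reaction energies within 1.0 kcal/mol of each other are too close to call; otherwise the more negative one is named as the lower; the reaction energies compared come from the single level B3LYP-D3(BJ)/def2-SVP, for the gas phase; for both members the reaction energy is taken between the separate, relaxed molecules of the two sides, right-hand side less left-hand side; neither kind of energy has structures of its own: structures and harmonic frequencies are those of B3LYP-D3(BJ)/def2-SVP; in the free energies the temperature is 298.15 K and each molecule is an ideal gas at 1 atm; two molecules end as one in both reactions: translation and rotation are given up for vibration, a loss of entropy that the free energy counts and the electronic energy does not.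

The methyl member's reaction energy in electronic energy amounts to -13.7 kcal/mol, the nitro member's to -14.8 kcal/mol; the difference comes to 1.1 kcal/mol, and the lower value belongs to the nitro member.

For the reaction energy in free energy the calculation returns 4.4 kcal/mol for the methyl member and 3.4 kcal/mol for the nitro member; with a difference of 1.0 kcal/mol no lower member is named.

The difference, the nitro member's reaction energy less the methyl member's, is itself a reaction energy: that of a formal exchange, the nitro member's reaction run forwards and the methyl member's run backwards.

The step from electronic energy to free energy changes the reaction energy of the methyl member by +18.1 kcal/mol and that of the nitro member by +18.2 kcal/mol; the difference reads -1.1 kcal/mol in electronic energy and -1.0 kcal/mol in free energy and so changes by 0.1 kcal/mol.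

From 277 reactions of this class 319 pairs were formed and counted: the median shift of a reaction energy is 18.9 kcal/mol in size, the median change of a difference 0.6 kcal/mol; eight in ten differences change by 1.1 kcal/mol or less; a lower member can be named in electronic energy in 233 pairs: in free energy the same member is lower in 213, the other in none, and the call is too close in 20; this pair was itself counted for the class.

For one more pair from the class, the difference in free energy can be put equal to the one in electronic energy, a rule that is off by 1.1 kcal/mol or less eight times out of ten; the ranking is kept in 213 of 233 ranked pairs; one reaction energy alone shifts by 18.9 kcal/mol in the median, at least double the 0.6 kcal/mol of a difference; what is measured is the change of the kind of energy, not the error of the harmonic treatment.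

This pair's own difference changes by 0.1 kcal/mol between the two settings, within the rule's 1.1 kcal/mol; in electronic energy the lower reaction energy belongs to the nitro member; in free energy the call is too close.

How often such an estimate holds was counted on some computed cases of the class; for further cases it may hold less often.

B3LYP-D3(BJ)/def2-SVP puts the electronic reaction energies too high: on the same geometries ωB97M-V/def2-TZVP gives -17.8 kcal/mol for the methyl member and -19.2 kcal/mol for the nitro member. In free energy that makes -1.0 kcal/mol for the nitro member, too near zero to call uphill or downhill.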